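`CC(=O)[C:9]1=[CH:4][C:3](=O)[C@@H:6]1[Si](C)(C)C>>CC(=O)/[C:9]([CH:4]=[C:3]=O)=[CH:6]/[Si](C)(C)C`

`C[Si](C)(C)[C@H:6]1[C:3](=O)[CH:4]=[C:9]1F>>C[Si](C)(C)/[CH:6]=[C:9](/F)[CH:4]=[C:3]=O`

The two reactions drawn here belong to one class: read from left to right, each is an electrocyclic ring opening of a cyclobutenone to a vinylketene.

Both reactions share one four-membered ring and one set of reacting atoms. In the acetyl member and in the fluoro member alike, the ring runs C3, C4, C9, C6: C3 is the ring carbonyl carbon, C4 carries one hydrogen and is joined to C9 by the ring double bond, and C6 carries one hydrogen and a trimethylsilyl group. In each member the C3-C6 bond breaks, and no bond forms between atoms that were unconnected. The ring opens to a chain. C3-C4 rises to a double bond, C9-C6 rises to a double bond, and C4-C9 drops to a single bond. The one group that is changed is the substituent on C9: an acetyl group, joined through its carbonyl carbon, in the acetyl member, and a fluorine atom in the fluoro member. C9 lies outside the bond that breaks and is bonded to C6, one end of it; C9 is also an atom of both C4-C9 and C9-C6. The products are open-chain vinylketenes. In each, C3 is the ketene carbon, doubly bonded to oxygen and to C4, and C6 is a vinyl carbon bearing hydrogen and the trimethylsilyl group, with the substituent still on C9.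

The barriers are given in electronic energy, all of them at B3LYP-D3(BJ)/def2-SVP; the geometries come from the gas phase for both media; for either member a barrier is the height above the reactant at its lowest located minimum; which barrier is the lower is said only for gaps over 1.0 kcal/mol.

In the gas phase, the acetyl member has a barrier of 23.3 kcal/mol and the fluoro member one of 18.2 kcal/mol; the fluoro member's is the lower by 5.1 kcal/mol.

In a conductor-like polarizable continuum model of toluene the calculation gives 23.7 kcal/mol for the acetyl member and 19.2 kcal/mol for the fluoro member; the gap is 4.5 kcal/mol, and the lower barrier is the fluoro member's.

The change from the gas phase to the conductor-like model of toluene moves the acetyl member's barrier by +0.4 kcal/mol and the fluoro member's by +1.0 kcal/mol; the fluoro member's barrier less the acetyl member's makes a gap of -5.1 kcal/mol before the change and of -4.5 kcal/mol after, a move of 0.6 kcal/mol.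

Taking the counted pairs of the class together, 350 pairs of 307 reactions, by size, the median move is 0.8 kcal/mol for a barrier and 0.2 kcal/mol for a gap, and eight gaps of ten move by 0.4 kcal/mol or less; counted over the 237 pairs whose gap is called in the gas phase: the same order in the conductor-like model of toluene in 224, the other order in none, too close to call in 13; the count takes in this pair too.

When a further pair of the class is taken up, the gap in the conductor-like model of toluene is usually found within 0.4 kcal/mol of the gap in the gas phase; a single barrier is another matter: its median move, 0.8 kcal/mol, is at least twice the gap's, 0.2 kcal/mol; these numbers leave aside how near the continuum model comes to the truth.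

Worked on this pair: a move of 0.6 kcal/mol, beyond the allowance of 0.4 kcal/mol; the pair's order holds: the fluoro member has the lower barrier in the gas phase and in the conductor-like model of toluene.

How often such an estimate holds was counted on some computed cases of the class; for further cases it may hold less often.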